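Here is today's step, so look at it closely before we say anything else: `C1C[C:3]1([OH:4])[CH3:7]>>[CH4:7].C1C[C:3]1=[O:4]`.

On seeing these structures, the forecaster pictured a four-center elimination of methane. Now read the drawing for yourself. C3 sits in a three-membered ring and carries both the methyl carbon C7 and the hydroxyl oxygen O4, and H4 sits on O4. To reach the products, C7-H4 forms, O4-H4 and C7-C3 break, and C3-O4 rises to a double bond.

What would such a step cost? The forecaster reasoned that a strong carbon-carbon bond and a strong oxygen-hydrogen bond would both have to be largely severed before the new carbon-hydrogen bond and the carbonyl pi bond repaid much. It also judged the methyl group a poor hydrogen acceptor in this geometry. So the barrier should be comparable to plain homolysis of the carbon-carbon bond.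

And where should the transition state sit along the path? The forecaster argued that pushing C3 toward a trigonal carbonyl carbon inside a three-membered ring would make the overall process uphill, and that this would pull the transition state toward the product side. It concluded that the transition state would be late. At that point C7-C3 should be stretched past the midpoint of its breaking. C7-H4 should be fairly advanced and still incomplete.

Now you can open the calculation. Keep one convention in mind from here on: what follows is electronic energy at ωB97M-V/def2-TZVP on geometries from B3LYP-D3(BJ)/def2-SVP in the gas phase wherever nothing else is named, with each barrier counted from the minimum at the reactant end of the path. What does the path look like overall? The path has a single stage. Compare its two ends and you have a reaction energy of 22.3 kcal/mol in electronic energy between the minima at the two ends of the path at ωB97M-V/def2-TZVP//B3LYP-D3(BJ)/def2-SVP in the gas phase. And the climb? The calculation gives a barrier of 96.6 kcal/mol in electronic energy above the minimum at the reactant end of the path at ωB97M-V/def2-TZVP//B3LYP-D3(BJ)/def2-SVP in the gas phase. The blind forecast of 88.0 kcal/mol for the barrier in electronic energy above the minimum at the reactant end of the path at ωB97M-V/def2-TZVP//B3LYP-D3(BJ)/def2-SVP in the gas phase came out 8.6 kcal/mol too low.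

Next, follow the carbon-carbon bond that has to go. You start with C7-C3 measuring 1.51 Å at the reactant end of the path and arrive at C7-C3 measuring 1.96 Å at the transition state. The forecast of 2.15 Å for C7-C3 came out 0.19 Å too long.

What about the bond that is being made? The computed path has C7-H4 measuring 1.10 Å at the product end of the path and C7-H4 measuring 1.35 Å at the transition state. As for this new bond to the methyl carbon, the forecast of 1.45 Å for C7-H4 came out 0.10 Å too long, which counts as a hit.

What of the bond the hydrogen leaves? Here you read O4-H4 measuring 0.97 Å at the reactant end of the path, and then O4-H4 measuring 1.36 Å at the transition state.

Lengths are one ruler, and you have two others, for which the charges are IAO charges and the bond orders are of Wiberg's kind, in the IAO basis, at B3LYP-D3(BJ)/def2-SVP. Take the charges atom by atom, in pairs. The oxygen appears as O4 with a charge of -0.53 e at the reactant end of the path, then as O4 with a charge of -0.62 e at the transition state. The methyl carbon appears as C7 with a charge of -0.40 e at the reactant end of the path, then as C7 with a charge of -0.56 e at the transition state. The ring carbon appears as C3 with a charge of 0.23 e at the reactant end of the path, then as C3 with a charge of 0.35 e at the transition state. The migrating hydrogen appears as H4 with a charge of 0.34 e at the reactant end of the path, then as H4 with a charge of 0.38 e at the transition state.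

What do the bonds themselves tell you? The optimised structure has a C7-H4 bond order of 0.31 and an O4-H4 bond order of 0.21. Beside these stand a C7-C3 bond order of 0.44 and a C3-O4 bond order of 1.20.

How far has each bond come on its way from one end of the path to the other? C7-H4 has made 31% of its change in bond order, and O4-H4 has made 76% of its change in bond order. C7-C3 has made 56% of its change in bond order. Set the bond to the methyl carbon beside the other two: at the transition state, O4-H4 is further along than C7-H4, and at the transition state, C7-H4 is less advanced than C7-C3. The three forming and breaking bonds have made 54% of their change in bond order on average at the transition state. The blind forecast that the transition state would be late does not hold: the transition state is central.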